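`C[C:7](=O)[N:4](C)[CH:6]=O`

Student: How far does the barrier of this fragmentation depend on the level at which it is evaluated?

Tutor: Begin with the ring in which the bonds change. At the saddle point the reacting atoms H6, C6, N4 and C7 form a ring of four atoms. The starting molecule is `C[C:7](=O)[N:4](C)[CH:6]=O`. Its nitrogen N4 carries a methyl group and two carbonyl carbons: C6, which bears the hydrogen H6, and C7, which bears a methyl group. The products are `C[N:4]=[C:6]=O` and `C[CH:7]=O`.

Read the changes off the drawings. C6-H6 breaks. N4-C7 breaks. C7-H6 forms, so the hydrogen ends on the carbon that leaves the nitrogen. N4-C6 rises to a double bond in the fragment that keeps the nitrogen.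

The saddle point and the minima on both sides of it were optimised at B3LYP-D3(BJ)/def2-SVP; every other level is a single point on those geometries. What is open, then? What does each change of level do to the barrier, and how high is the barrier at each level?

An energy needs its convention, and here it is: what follows is electronic energy at B3LYP-D3(BJ)/def2-SVP in the gas phase wherever nothing else is named, with each barrier counted from the minimum at the reactant end of the path.

The shifts come before the barriers themselves. Take away the dispersion term and keep everything else: in electronic energy in the gas phase, the change from B3LYP-D3(BJ)/def2-SVP to B3LYP/def2-SVP//B3LYP-D3(BJ)/def2-SVP moves the barrier, counted from the minimum at the reactant end of the path, by 0.6 kcal/mol, which counts as about the same. For the remaining level of the set, the calculation finds that in electronic energy in the gas phase, the change from B3LYP-D3(BJ)/def2-SVP to M06-2X/def2-TZVP//B3LYP-D3(BJ)/def2-SVP raises the barrier, counted from the minimum at the reactant end of the path, by 6.3 kcal/mol.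

Now the heights, in the same order of levels. At the geometry's own level the four-atom ring costs a 70.8 kcal/mol barrier in electronic energy above the minimum at the reactant end of the path at B3LYP-D3(BJ)/def2-SVP in the gas phase. Next stands a 70.1 kcal/mol barrier in electronic energy above the minimum at the reactant end of the path at B3LYP/def2-SVP//B3LYP-D3(BJ)/def2-SVP in the gas phase. The remaining single point gives a 77.0 kcal/mol barrier in electronic energy above the minimum at the reactant end of the path at M06-2X/def2-TZVP//B3LYP-D3(BJ)/def2-SVP in the gas phase.

The reaction energies are a separate matter, taken in that order again. The fragmentation has a reaction energy in electronic energy between the minima at the two ends of the path at B3LYP-D3(BJ)/def2-SVP in the gas phase that comes to 23.6 kcal/mol. Then comes a reaction energy in electronic energy between the minima at the two ends of the path at B3LYP/def2-SVP//B3LYP-D3(BJ)/def2-SVP in the gas phase that comes to 22.0 kcal/mol. The set closes with a reaction energy in electronic energy between the minima at the two ends of the path at M06-2X/def2-TZVP//B3LYP-D3(BJ)/def2-SVP in the gas phase that comes to 23.7 kcal/mol.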